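The bonds to be made in `C/[CH:9]=[CH:3]/[CH:8]=[CH:2]/C.C[CH:6]=[S:1]>>C[C@@H:9]1[CH:3]=[CH:8][C@H:2](C)[S:1][C@H:6]1C` are C9-C6 and C2-S1. No bond is drawn as broken outright: C6-S1 drops to a single bond, C9-C3 and C8-C2 each drop to a single bond, and C3-C8 rises to a double bond. Reading the labels, C9 and C2 are the two ends of the diene, and each carries a methyl group. C6 bears the methyl group of the thiocarbonyl partner. A ring of six atoms therefore closes in the product, made of C9, C3, C8, C2, S1 and C6, with C3-C8 as its one double bond. The step drawn here, read from left to right, is a hetero-Diels-Alder reaction of a diene with a thiocarbonyl compound.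

The saddle point of this step and the minima on both sides were optimised at B3LYP-D3(BJ)/def2-SVP, the geometry's own level. Every other level named here is a single point on those structures. At the saddle point the reacting atoms form a ring of six atoms, in the exo arrangement.

What remains open is numerical. How high is the barrier at each level? How far does it stand from the value at the geometry's own level, and on which side? And what is the reaction energy at each of these levels? What follows is electronic energy at B3LYP-D3(BJ)/def2-SVP in the gas phase, with each barrier counted from the separated molecules, wherever nothing else is named.

Take the shifts before the barriers themselves. Begin with the level that keeps the basis set of the geometry's own level: set against B3LYP-D3(BJ)/def2-SVP, B3LYP/def2-SVP//B3LYP-D3(BJ)/def2-SVP raises the barrier, counted from the separated molecules, by 10.5 kcal/mol; both barriers are in electronic energy in the gas phase. Two levels keep the functional of the geometry's own level and use another basis set. For the one, set against B3LYP-D3(BJ)/def2-SVP, B3LYP-D3(BJ)/6-31G(d)//B3LYP-D3(BJ)/def2-SVP moves the barrier, counted from the separated molecules, by 0.1 kcal/mol: the two values count as about the same; both barriers are in electronic energy in the gas phase. For the other, set against B3LYP-D3(BJ)/def2-SVP, B3LYP-D3(BJ)/def2-TZVP//B3LYP-D3(BJ)/def2-SVP raises the barrier, counted from the separated molecules, by 2.7 kcal/mol; both barriers are in electronic energy in the gas phase. The remaining two levels carry other functionals. Of these, set against B3LYP-D3(BJ)/def2-SVP, ωB97M-V/def2-TZVP//B3LYP-D3(BJ)/def2-SVP raises the barrier, counted from the separated molecules, by 6.0 kcal/mol; both barriers are in electronic energy in the gas phase. For the second of the pair, set against B3LYP-D3(BJ)/def2-SVP, ωB97X-D/def2-TZVP//B3LYP-D3(BJ)/def2-SVP raises the barrier, counted from the separated molecules, by 7.6 kcal/mol; both barriers are in electronic energy in the gas phase.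

Now the barriers, in the same order of levels. The reference is a barrier of 5.1 kcal/mol in electronic energy above the separated molecules at B3LYP-D3(BJ)/def2-SVP in the gas phase. The level that keeps the basis set gives a barrier of 15.6 kcal/mol in electronic energy above the separated molecules at B3LYP/def2-SVP//B3LYP-D3(BJ)/def2-SVP in the gas phase. The two levels that keep the functional give a barrier of 5.2 kcal/mol in electronic energy above the separated molecules at B3LYP-D3(BJ)/6-31G(d)//B3LYP-D3(BJ)/def2-SVP in the gas phase and a barrier of 7.8 kcal/mol in electronic energy above the separated molecules at B3LYP-D3(BJ)/def2-TZVP//B3LYP-D3(BJ)/def2-SVP in the gas phase. The pair with other functionals gives a barrier of 11.1 kcal/mol in electronic energy above the separated molecules at ωB97M-V/def2-TZVP//B3LYP-D3(BJ)/def2-SVP in the gas phase and a barrier of 12.7 kcal/mol in electronic energy above the separated molecules at ωB97X-D/def2-TZVP//B3LYP-D3(BJ)/def2-SVP in the gas phase.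

There remains the energy of the whole step, from the two separate reactants to the ring. The reference is a reaction energy that comes to -36.6 kcal/mol in electronic energy between the separate, relaxed molecules of the two sides at B3LYP-D3(BJ)/def2-SVP in the gas phase. The level that keeps the basis set gives a reaction energy that comes to -26.3 kcal/mol in electronic energy between the separate, relaxed molecules of the two sides at B3LYP/def2-SVP//B3LYP-D3(BJ)/def2-SVP in the gas phase. The two levels that keep the functional give a reaction energy that comes to -36.0 kcal/mol in electronic energy between the separate, relaxed molecules of the two sides at B3LYP-D3(BJ)/6-31G(d)//B3LYP-D3(BJ)/def2-SVP in the gas phase and a reaction energy that comes to -31.7 kcal/mol in electronic energy between the separate, relaxed molecules of the two sides at B3LYP-D3(BJ)/def2-TZVP//B3LYP-D3(BJ)/def2-SVP in the gas phase. The pair with other functionals closes the series with a reaction energy that comes to -39.9 kcal/mol in electronic energy between the separate, relaxed molecules of the two sides at ωB97M-V/def2-TZVP//B3LYP-D3(BJ)/def2-SVP in the gas phase and a reaction energy that comes to -37.8 kcal/mol in electronic energy between the separate, relaxed molecules of the two sides at ωB97X-D/def2-TZVP//B3LYP-D3(BJ)/def2-SVP in the gas phase.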